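The reactants are `CC(C)[C:9]([N:1]=[CH2:5])=[CH2:4]` and `N[CH:2]=O`. In the first, C9 carries an isopropyl group, a terminal methylene C4 through a double bond, and the nitrogen N1, which is in turn doubly bonded to a second terminal methylene, C5. The four atoms C4, C9, N1 and C5 thus make up a chain of two double bonds joined by a single bond. In the second reactant, C2 is a carbonyl carbon that bears an amino group, an oxygen and the hydrogen H2. The product is the single molecule `CC(C)/[C:9](=[N:1]/[CH2:5][C:2](N)=O)[CH3:4]`. Set side by side, the drawings show what has to change. C5-C2 forms, which ties the amide carbon to the methylene on nitrogen. C2-H2 breaks and C4-H2 forms, which turns C4 into a methyl group. Within the chain, C5-N1 drops to a single bond, C9-N1 rises to a double bond, and C4-C9 drops to a single bond. The reacting atoms C2, H2, C4, C9, N1 and C5 close a ring of six at the transition state. Three questions are open. How far apart are the atoms of the forming and breaking bonds at the saddle point? Is H2 held more by the carbon that gives it up or by the carbon that receives it? How does the new carbon-carbon bond stand beside the hydrogen transfer? On the distances, the calculation gives C4-H2 at 1.40 Å and C5-C2 at 2.23 Å and C2-H2 at 1.36 Å at the transition state. For the bonding a measure is needed: the charges are IAO charges and the bond orders are of Wiberg's kind, in the IAO basis, at B3LYP-D3(BJ)/def2-SVP on the data set's geometries. For the hydrogen, the calculation gives a bond order of 0.46 for C2-H2 at the transition state and a bond order of 0.43 for C4-H2. In shares of the change, at the transition state, C2-H2 and C4-H2 are about equally far along. For the heavy-atom bond beside the new bond to hydrogen, the bond order of C4-H2 at the transition state, 0.43, is larger than that of C5-C2, 0.31. The chain itself shows a bond order of 1.49 for C5-N1 at the transition state, a bond order of 1.42 for C9-N1 and a bond order of 1.35 for C4-C9. Does the saddle point look like either side? According to the calculation, on average the three forming and breaking bonds stand at 43% of their change in bond order, and the saddle point is central. What remains is the height of the barrier and the balance of the two sides. On the energies, unless something else is named, an energy here is an electronic energy at B3LYP-D3/TZVP in the gas phase, and a barrier is counted from the separate reactants, each as the data set optimised it on its own. The saddle point and the energies, at B3LYP-D3/TZVP, come from the RGD1 data set, which assigned the saddle point to this reaction with a trained classifier and reports no path followed from it at a DFT level; ours, on the data set's geometries, are the bond orders and charges, at B3LYP-D3(BJ)/def2-SVP. For the forward step the calculation gives a barrier in electronic energy at B3LYP-D3/TZVP in the gas phase (above the separate reactants, each as the data set optimised it on its own) that comes to 34.8 kcal/mol. For the two sides it gives a reaction energy of -31.3 kcal/mol in electronic energy at B3LYP-D3/TZVP in the gas phase (between the molecules of the two sides, each as the data set optimised it on its own). For the back reaction the calculation gives a 66.1 kcal/mol reverse barrier in electronic energy at B3LYP-D3/TZVP in the gas phase (above the product as the data set optimised it on its own).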